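Which bonds change between which labelled atoms in the step `C[N+:5](C)(C)[N-:8][C:4](=[O:6])[CH2:9]c1cccnc1>>C[N:5](C)C.c1cncc([CH2:9][N:8]=[C:4]=[O:6])c1`, and what sits at those atoms? N5 carries three methyl groups and a formal positive charge, and its fourth bond runs to N8, which carries a formal negative charge. N8 is also bonded to the carbonyl carbon C4, which holds the double-bonded oxygen O6 and the methylene carbon C9. C9 is attached to a six-membered pyridine ring, at a ring carbon separated from the ring nitrogen by one further ring carbon.

As drawn, from left to right, this step is a Curtius-type rearrangement of an N-acyl aminimide, the carbon group passing from the acyl carbon to nitrogen as the tertiary amine leaves.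

The products are two molecules: trimethylamine `C[N:5](C)C`, in which N5 bears no formal charge, and the isocyanate `[O:6]=[C:4]=[N:8][CH2:9]c1cccnc1`. N8-N5 breaks, and C9-C4 breaks. C9-N8 forms as the new bond. C4-N8 rises to a double bond, and the isocyanate has the chain C9, N8, C4, O6, with no formal charge on N8.

Nothing was optimised in a solvent model: the gas-phase geometries are kept, and the energy in such a model is computed on them as they are; a barrier is counted from the reactant at its lowest located minimum; barriers are told in electronic energy, at B3LYP-D3(BJ)/def2-SVP. In the gas phase this step's barrier is 31.9 kcal/mol; in a conductor-like polarizable continuum model of acetonitrile it is 37.2 kcal/mol: the change of medium shifts the barrier by +5.3 kcal/mol. In the class as counted, 33 steps, the shifts centre on a median of +5.1 kcal/mol, with eight of ten inside +4.3 kcal/mol to +6.0 kcal/mol; this step is one of the counted; it lies within that span. When a further step of the class is taken up, the barrier in the gas phase plus 5.1 kcal/mol serves as the estimate of the one in the conductor-like model of acetonitrile, plus or minus 0.9 kcal/mol (so far does the span reach from its median); the margin is on the shift alone, not on how true the continuum model is. Worked through for this step, 31.9 kcal/mol plus 5.1 kcal/mol equals 37.0 kcal/mol, and the calculation in the conductor-like model of acetonitrile has 37.2 kcal/mol; the two lie 0.2 kcal/mol apart, inside the margin; had nothing been added, 5.3 kcal/mol would lie between the two.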